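Take nothing on trust except the drawing: `c1coc(N2[CH2:3][CH:1]=[CH:7][CH2:4]2)c1>>c1coc(-n2[cH:3][cH:1][cH:7][cH:4]2)c1.[H][H]`. The reactant, `[CH:7]1=[CH:1][CH2:3]N(c2ccco2)[CH2:4]1`, holds a ring of five atoms, one nitrogen and four carbons. That nitrogen carries a furan ring on its third bond, and its two ring neighbours are C3 and C4. Each of these two carbons bears two hydrogens, and one of each pair is named here after its carbon: H3 on C3, H4 on C4. Beside them lies the double bond of the ring, C1-C7, with C1 joined to C3 and C7 joined to C4. The furan ring carries no label on any of its atoms.

As drawn, from left to right, this step is a loss of dihydrogen from a five-membered ring (a 1,4-elimination across the ring).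

On the right of the arrow stand `c1coc(-n2[cH:3][cH:1][cH:7][cH:4]2)c1` and `[H][H]`. The two named hydrogens have left the ring and are joined to each other. Read bond by bond, H3-C3 breaks, C4-H4 breaks and H3-H4 forms. In the new ring, C3-C1 and C7-C4 gain double-bond character, while C1-C7 loses some. The drawing gives bonds; heights, distances and sequence have to come from a calculation. The terms of that calculation come next. The level is B3LYP-D3(BJ)/def2-SVP in the gas phase and the energies are given in electronic energy, unless something else is named; a barrier is counted from the minimum at the reactant end of the path. Bond orders are Wiberg bond orders in the IAO basis and charges are IAO charges.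

Start with the atoms: how far apart do H3 and H4 stand, and what bond order do H3-C3 and C4-H4 carry? In the calculation, at 4% of the stretch of the path in which the bonds change the electronic energy at B3LYP-D3(BJ)/def2-SVP in the gas phase is 27.4 kcal/mol above the minimum at the reactant end of the path, with H3-H4 at 1.65 Å (bond order 0.05), H3-C3 at 1.20 Å (0.85), C4-H4 at 1.19 Å (0.86).

Where, then, does the transition state lie? The transition state lies at 36% of the stretch of the path in which the bonds change. And how far have the bond changes come at that saddle point? Judged by how far the bond changes have come at the transition state, 46% on average (under 40% early, over 60% late), the transition state is central; the per cent of the stretch says where it lies on the way, which is another measure. How high is it? The climb comes out as a 52.8 kcal/mol barrier in electronic energy above the minimum at the reactant end of the path at B3LYP-D3(BJ)/def2-SVP in the gas phase. Beside it stands a 54.2 kcal/mol barrier in electronic energy above the minimum at the reactant end of the path at ωB97M-V/def2-TZVP//B3LYP-D3(BJ)/def2-SVP in the gas phase.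

Does either of C3 and C4 keep its hydrogen while the other lets go? Along the path H3-C3 and C4-H4 change together. Do the two carbons stand level at the transition state? H3-C3 and C4-H4 are about equally far along at the transition state. What of H3-H4, the new bond? Along the path H3-C3 and H3-H4 change together. The path has a single stage.

What is left of H3-C3 and C4-H4 at a point past the saddle, and what has H3-H4 become? On the computed path, at 76% of the stretch of the path in which the bonds change the electronic energy at B3LYP-D3(BJ)/def2-SVP in the gas phase is 33.2 kcal/mol above the minimum at the reactant end of the path, with H3-H4 at 0.79 Å (bond order 0.86), H3-C3 at 1.92 Å (0.09), C4-H4 at 1.91 Å (0.10). At 76% of that stretch the path is not yet at its end: the energy there lies 24.1 kcal/mol above the minimum at the product end of the path. The calculation gives a reaction energy in electronic energy between the minima at the two ends of the path at B3LYP-D3(BJ)/def2-SVP in the gas phase that comes to 9.1 kcal/mol.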